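I start from what is drawn: `CC[C:7]#[N+:1][CH2-:6].CCC/[CH:2]=[CH:9]/C>>CCC[C@H:2]1[CH2:6][N:1]=[C:7](CC)[C@@H:9]1C`. I go through the reacting atoms one by one. C7 carries an ethyl group and has N1 as its other neighbour. N1 holds the formal positive charge. Its other neighbour is C6, a methylene end with the formal negative charge. So C7, N1 and C6 form a chain, with an ethyl group at one end and only hydrogens at the other. Now the alkene. C2 carries a propyl group. C9 carries a methyl group. Each of these two carbons also bears one hydrogen.

The step drawn here, read from left to right, is a 1,3-dipolar cycloaddition of a nitrile ylide to an alkene.

Now I read the right-hand side. C7-C9 forms. C6-C2 forms. C9-C2 drops to a single bond, and N1-C7 drops from a triple to a double bond. The chain and the alkene are joined at both ends, so a ring closes. The drawn product has a five-membered ring with one nitrogen and four carbons. The ethyl group stays on C7, the methyl group on C9, the propyl group on C2. C6 is now a ring methylene with no formal charge, and N1 has none either.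

I have three things to settle: where the transition state lies, how high the climb is, and how far the forming bonds have come there. I fix my terms now. Unless the sentence names something else, read every energy as electronic energy at B3LYP-D3(BJ)/def2-SVP in the gas phase and every barrier as measured from the complex of the two partners. The bond orders are of Wiberg's kind, in the IAO basis and the charges are IAO charges. The path has a single stage.

I keep my eye on C7-C9 and C6-C2. The point at 3% of the stretch of the path in which the bonds change has an electronic energy at B3LYP-D3(BJ)/def2-SVP in the gas phase of 6.4 kcal/mol above the complex of the two partners, with 2.73 Å for C7-C9 (bond order 0.06), 2.94 Å for C6-C2 (0.05).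

Where does the transition state lie? The transition state lies at 38% of the stretch of the path in which the bonds change.

How high is the climb to it? The calculation gives a 10.6 kcal/mol barrier above the complex of the two partners, in electronic energy at B3LYP-D3(BJ)/def2-SVP in the gas phase. Beside it stands a 12.4 kcal/mol barrier above the complex of the two partners, in electronic energy at ωB97M-V/def2-TZVP//B3LYP-D3(BJ)/def2-SVP in the gas phase.

How far have the forming bonds come there? At the transition state the two forming bonds stand, on average, at 24% of their change in bond order; under 40% counts as early and over 60% as late, so it is early; the per cent of the stretch measures something else, the place on the way.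

I go back to C7-C9 and C6-C2. The point at 38% of the stretch of the path in which the bonds change has an electronic energy at B3LYP-D3(BJ)/def2-SVP in the gas phase of 10.6 kcal/mol above the complex of the two partners, with 2.42 Å for C7-C9 (bond order 0.23), 2.50 Å for C6-C2 (0.24).

Next, the point at 38% of that stretch is not the path's end: its energy stands 75.6 kcal/mol above the minimum at the product end of the path. The path as a whole carries a reaction energy of -65.0 kcal/mol between the minima at the two ends of the path, in electronic energy at B3LYP-D3(BJ)/def2-SVP in the gas phase. On the same geometries the more reliable ωB97M-V/def2-TZVP gives this step a reaction energy of -73.0 kcal/mol.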